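`[CH:2]#[N+:4][NH-:7].CO[C@@H](C)[CH:1]=[O:3]`

The bonds to make and break here run among C2, O3, N7, N4 and C1, and they can be read straight off the drawn reaction: `[CH:2]#[N+:4][NH-:7].CO[C@@H](C)[CH:1]=[O:3]>>CO[C@@H](C)[C@@H:1]1[NH:7][N:4]=[CH:2][O:3]1`. As drawn, from left to right, this step is a 1,3-dipolar cycloaddition of a nitrile imine to a carbonyl group.

The nitrile imine, `[CH:2]#[N+:4][NH-:7]`, is a chain of three heavy atoms: C2, N4 and N7. C2 carries one hydrogen and is joined to N4 by a triple bond. N4 bears the formal positive charge and carries no hydrogen. N7 is joined to N4 by a single bond, bears the formal negative charge and carries one hydrogen. The molecule is neutral overall, with its plus and minus on neighbouring nitrogens, and those two hydrogens are its only substituents.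

The other partner, `CO[C@@H](C)[CH:1]=[O:3]`, is an aldehyde. C1 is the carbonyl carbon, joined to O3 by a double bond and carrying one hydrogen. Its remaining bond goes to a stereocentre that bears a methoxy group, a methyl group and a hydrogen. That centre lies outside the reacting atoms, and the drawing gives it the same configuration on both sides of the arrow.

Two new bonds have to form. C2-O3 joins the carbon end of the nitrile imine to the carbonyl oxygen, and N7-C1 joins its nitrogen end to the carbonyl carbon. As drawn, C2-N4 goes from a triple bond to a double bond, and O3-C1 drops to a single bond.

The product, `CO[C@@H](C)[C@@H:1]1[NH:7][N:4]=[CH:2][O:3]1`, holds a new five-membered ring made of C1, N7, N4, C2 and O3, and its drawing carries no formal charges. C1 now bears O3, N7, one hydrogen and the side chain, and it is a new stereocentre, drawn with one configuration. N7 and C2 each keep their hydrogen.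

In this class two molecules meet at the saddle point; level, geometries and harmonic frequencies: B3LYP-D3(BJ)/def2-SVP; ideal gases, 298.15 K, 1 atm each; barriers count from the separated molecules. The Gibbs free energy of activation is the electronic barrier plus the changes in zero-point energy and thermal enthalpy, plus the entropy term, which is minus the temperature times the change in entropy. 3.7 kcal/mol in electronic energy, 17.4 kcal/mol in free energy: a correction of +13.7 kcal/mol. By itself the entropy term is +12.7 kcal/mol: two molecules that moved freely are one unit at the saddle point, and that motion is now vibration. 39 reactions of the class are counted: their median correction is +13.7 kcal/mol, and four of five run from +12.8 kcal/mol to +14.8 kcal/mol; here it lies inside that range. What to try on a further reaction of the class: add 13.7 kcal/mol, allow a margin of 1.1 kcal/mol; at least four cases in five stayed inside that. For this reaction the sum is 17.4 kcal/mol, the computed barrier 17.4 kcal/mol: a gap of 0.0 kcal/mol, inside the margin.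

How often such an estimate holds was counted on some computed cases of the class; for further cases it may hold less often.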